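Question: for the step `C[C:3](C)=[N+:8]=[N-:6].CCC(=O)[C:1](C)=[CH2:2]>>CCC(=O)[C@:1]1(C)[N:6]=[N:8][C:3](C)(C)[CH2:2]1`, how high is the barrier, how long are C3-C2 and N6-C1 at the transition state, and where on the path does that transition state stand?

On seeing the structures, the forecaster thought that the diazo carbon C3 would be the nucleophilic end of its molecule. It reasoned that the two methyl groups on C3 would strengthen that nucleophilic character. The forecaster argued that the ketone would pull density out of the double bond through conjugation. That pull should make the terminal carbon C2 the electrophilic end of the alkene. The forecaster expected the main interaction to run from the diazo compound into the alkene. It reasoned that the carbon end should therefore be the shorter contact at the transition state. The forecaster thought that N6 would have to approach a carbon flanked by a methyl group and an acyl group. That approach should keep the N6-C1 distance long and the two new contacts clearly unequal. The forecaster reasoned that a dialkyl diazo compound and an activating ketone should hold the barrier down. It judged that the extra substitution on the alkene should push the barrier back up. The forecaster expected the transition state to be early.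

As drawn, from left to right, this step is a 1,3-dipolar cycloaddition of a diazo compound to an alkene.

Partner A is `C[C:3](C)=[N+:8]=[N-:6]`, which bears C3, N6 and N8, and partner B is `[CH2:2]=[C:1](C)C(=O)CC`, which bears C1 and C2.

C3 carries two methyl groups and is bonded to N8, which is bonded to the terminal N6. C1 carries a methyl group and the ketone group, and C2 is the methylene end of the alkene. In the drawn product `CCC(=O)[C@@:1]1(C)[CH2:2][C:3](C)(C)[N:8]=[N:6]1` a five-membered ring holds C1, N6, N8, C3 and C2, with C3-C2 and N6-C1 as the two new bonds. C3-N8 drops to a single bond, and C2-C1 drops to a single bond.

How high is the barrier to this ring closure? Unless the sentence names something else, read every energy as electronic energy at ωB97M-V/def2-TZVP on geometries from B3LYP-D3(BJ)/def2-SVP in the gas phase and every barrier as measured from the complex of the two partners. With the saddle point and the minima on both sides kept as optimised at B3LYP-D3(BJ)/def2-SVP, the barrier in electronic energy above the complex of the two partners in the gas phase comes to 9.1 kcal/mol at B3LYP-D3(BJ)/def2-SVP, 11.0 kcal/mol at M06-2X/6-311+G(d,p), 12.4 kcal/mol at M06-2X/def2-TZVP, 12.2 kcal/mol at ωB97X-D/def2-TZVP and 10.8 kcal/mol at ωB97M-V/def2-TZVP. The blind forecast of 10.0 kcal/mol for the barrier in electronic energy above the complex of the two partners at ωB97M-V/def2-TZVP//B3LYP-D3(BJ)/def2-SVP in the gas phase came out 0.8 kcal/mol too low, which counts as a hit. For the whole step the calculation has a -37.0 kcal/mol reaction energy in electronic energy between the minima at the two ends of the path at ωB97M-V/def2-TZVP//B3LYP-D3(BJ)/def2-SVP in the gas phase.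

The geometry of the saddle point comes next, beginning with the new carbon-carbon bond. The optimised structure has C3-C2 measuring 2.18 Å at the transition state, and then comes C3-C2 measuring 1.55 Å at the product end of the path. The blind forecast of 2.25 Å for C3-C2 at the transition state came out 0.07 Å too long, which counts as a hit.

The new carbon-nitrogen bond is the other contact to read. In the computed structure we find N6-C1 measuring 2.46 Å, and then N6-C1 measuring 1.52 Å at the product end of the path. The blind forecast of 2.70 Å for N6-C1 at the transition state came out 0.24 Å too long.

How far has the step come at the saddle point? By bond order is meant the Wiberg bond order in the IAO basis, by charge the IAO charge, at B3LYP-D3(BJ)/def2-SVP. The two new bonds show a bond order of 0.36 for C3-C2 at the transition state and a bond order of 0.19 for N6-C1. Among the bonds already present, the calculation has a bond order of 1.25 for C3-N8, a bond order of 1.52 for C2-C1 and a bond order of 2.31 for N8-N6. C3-C2 has made 37% of its change in bond order, and N6-C1 has made 20% of its change in bond order. On average the two forming bonds stand at 28% of their change in bond order, and the structure has a synchronicity of 0.70 at the transition state. The path has a single stage. The blind forecast that the transition state would be early holds: the saddle point is early.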